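A: Here is the step as drawn: `C[B@H-:8](Cc1ccccc1)[N+:7](C)=[CH2:5]>>C[B:8](Cc1ccccc1)[N:7](C)[CH3:5]`. On the left, B8 carries a methyl group, a benzyl group and H8, and it is also joined to N7. N7 carries a methyl group and a double bond to C5, a methylene end. Boron has a formal minus charge and nitrogen a formal plus charge.

B: And on the right?

A: The former H8 sits on C5, which is now a methyl group, and N7 bears two methyl groups. B8 has three neighbours and both formal charges are gone. Reading across, B8-H8 breaks, H8-C5 forms, and C5-N7 drops to a single bond. As drawn, from left to right, this step is a hydride shift from boron to carbon in the Lewis adduct of a borane and an imine. The step starts from the Lewis adduct of the borane and the imine, and the B-N bond stays; the saddle point and the path are computed here for that adduct alone, in the gas phase.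

B: How high is the climb from the reactant? Does that number stay put from one kind of energy to the next? And where does the step end?

A: Unless something else is named, barriers are counted from the reactant at its lowest located minimum and given in electronic energy, in the gas phase, at ωB97M-V/def2-TZVP//B3LYP-D3(BJ)/def2-SVP. The calculation places the saddle point at a barrier that comes to 28.8 kcal/mol in electronic energy above the reactant at its lowest located minimum at ωB97M-V/def2-TZVP//B3LYP-D3(BJ)/def2-SVP in the gas phase.

B: Start with the zero-point energy.

A: With that term included, the step has a barrier that comes to 27.2 kcal/mol in electronic energy with zero-point energy above the reactant at its lowest located minimum at ωB97M-V/def2-TZVP//B3LYP-D3(BJ)/def2-SVP in the gas phase.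

B: Enthalpy next?

A: The enthalpy of activation is the enthalpy of the saddle point minus the enthalpy of the reactant. For this step the computed value is a barrier that comes to 27.2 kcal/mol in enthalpy above the reactant at its lowest located minimum at ωB97M-V/def2-TZVP//B3LYP-D3(BJ)/def2-SVP in the gas phase.

B: And free energy?

A: Here the step has a barrier that comes to 27.2 kcal/mol in free energy (harmonic, 1 atm) above the reactant at its lowest located minimum at ωB97M-V/def2-TZVP//B3LYP-D3(BJ)/def2-SVP in the gas phase.

B: Stated as a shift?

A: Going from electronic energy to free energy (harmonic, 1 atm) at B3LYP-D3(BJ)/def2-SVP in the gas phase lowers the barrier, counted from the reactant at its lowest located minimum, by 1.6 kcal/mol.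

B: What do the low modes do?

A: Treated after Grimme, they give a barrier that comes to 27.3 kcal/mol in free energy (low modes after Grimme, 1 atm) above the reactant at its lowest located minimum at ωB97M-V/def2-TZVP//B3LYP-D3(BJ)/def2-SVP in the gas phase.

B: Now the standard state.

A: The harmonic treatment gives a barrier that comes to 27.2 kcal/mol in free energy (harmonic, 1 M) above the reactant at its lowest located minimum at ωB97M-V/def2-TZVP//B3LYP-D3(BJ)/def2-SVP in the gas phase. The treatment after Grimme gives a barrier that comes to 27.3 kcal/mol in free energy (low modes after Grimme, 1 M) above the reactant at its lowest located minimum at ωB97M-V/def2-TZVP//B3LYP-D3(BJ)/def2-SVP in the gas phase.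

B: Where does the step lead?

A: The path has a -30.1 kcal/mol reaction energy in electronic energy between the minima at the two ends of the path at B3LYP-D3(BJ)/def2-SVP in the gas phase. It also has a -30.0 kcal/mol reaction energy in electronic energy between the minima at the two ends of the path at ωB97M-V/def2-TZVP//B3LYP-D3(BJ)/def2-SVP in the gas phase.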